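`O=C[CH2:1][O+:9]=[CH-:3]`

Notes to self on this step. The bonds change inside a ring of three atoms: C1, C3 and H1. Here is the labelled reaction: `O=C[CH2:1][O+:9]=[CH-:3]>>O=C[C@@H:1]1[O:9][CH2:3]1`.

Reading the reactant `O=C[CH2:1][O+:9]=[CH-:3]`: C1 carries H1 and the aldehyde group and is bonded to O9. O9 has the formal positive charge and is drawn with a double bond to C3, which has the formal negative charge. C1 and C3 are both on O9 and have no bond to each other.

Reading the product `O=C[C@@H:1]1[O:9][CH2:3]1`: C1, O9 and C3 make a three-membered ring, and the former H1 sits on C3. So C1-H1 breaks, C3-H1 forms and C1-C3 forms. C3-O9 drops to a single bond. The aldehyde group stays on C1 as a spectator next to the reacting atoms.

Questions to carry forward. How stretched is the breaking bond at the saddle point? How close has H1 come to C3? How close are the two carbons? Does the saddle point look like the reactant or like the product?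

The energies at B97-D3/def2-mSVP are electronic energies in the gas phase, each side as the set optimised it: the energies and the saddle point come from the data set of Grambow, Pattanaik and Green, which checked that the motion of the imaginary mode fits the bonds that change and reports no path followed down from the saddle point. Ours, at B3LYP-D3(BJ)/def2-SVP on the set's geometries, are the bond orders (Wiberg, IAO basis), the IAO charges and any energy named at that level. The set lists the step the other way round, so the barrier at the set's level is counted from the set's energies of the saddle point and of the side told here as the reactant.

Geometry comes next. For reference, the optimised structure has a C1-H1 distance of 1.10 Å in the reactant. The saddle point shows C1-H1 at 1.16 Å and C3-H1 at 1.74 Å and C1-C3 at 1.93 Å at the transition state. The closed ring has a C1-C3 distance of 1.49 Å in the product and a C3-H1 distance of 1.09 Å.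

Now the shares of change in bond order. For the hydrogen shift, C1-H1 has made 19% of its change in bond order at the transition state, and C3-H1 has made 15% of its change in bond order. C1-H1 and C3-H1 are about equally far along at the transition state. For the ring closure, C1-C3 has made 25% of its change in bond order at the transition state. The oxygen side of the ring has a bond order of 1.10 for C3-O9. As an overall measure, on average the three forming and breaking bonds stand at 19% of their change in bond order, and this is an early transition state.

What does the motion at the saddle point look like in numbers? The frequency calculation gives a single imaginary frequency of 445i cm-1.

Does H1 change its charge? The computed charges show a charge of 0.17 e on H1 in the reactant and a charge of 0.18 e on H1 at the transition state.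

How high is the climb? The calculation finds a barrier above the reactant that comes to 30.5 kcal/mol. Comparing the two sides gives a reaction energy of -49.2 kcal/mol. Opening the ring again meets a reverse barrier above the product that comes to 79.8 kcal/mol.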